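`CC[C@@:1]1(C)[CH:5]=[CH:2][C:3]1=O`

Start with the drawing. C1 carries a methyl group and an ethyl group, and it is bonded to C5 and to C3. C3 carries the carbonyl oxygen and is bonded to C2. C5 and C2 each carry one hydrogen, and the double bond of the ring joins them. The reactant holds a ring of four atoms. Here is the step, with the reacting atoms labelled: `CC[C@@:1]1(C)[CH:5]=[CH:2][C:3]1=O>>CC/[C:1](C)=[CH:5]\[CH:2]=[C:3]=O`.

As drawn, from left to right, this step is an electrocyclic ring opening of a cyclobutenone to a vinylketene.

Now I go through the bonds one at a time. C3-C1 breaks. C3-C1 is a ring bond, so the chain on the right is open. C3-C2 rises to a double bond. C5-C1 rises to a double bond. C2-C5 drops to a single bond. In the structure on the right, C3 has double bonds to C2 and to the oxygen, and C1 has a double bond to C5 and still holds its methyl and ethyl groups. So the drawing tells me which bonds change. It leaves open how much energy the change costs and where on the path it happens. I will follow the path from the reactant end and take each question where it arises.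

I need my conventions now. For the energies, the level is B3LYP-D3(BJ)/def2-SVP in the gas phase, the energies are given in electronic energy and a barrier is counted from the minimum at the reactant end of the path, unless something else is named. For the bonds, the bond orders are of Wiberg's kind, in the IAO basis and the charges are IAO charges.

I start with C3-C1: once 4% of the stretch of the path in which the bonds change lies behind, the electronic energy at B3LYP-D3(BJ)/def2-SVP in the gas phase has come to 8.4 kcal/mol above the minimum at the reactant end of the path; C3-C1 measures 1.68 Å (bond order 0.84). The path has a single stage.

Where does the transition state lie as C3-C1 breaks? The transition state is reached at 60% of the stretch of the path in which the bonds change. How far has the change in C3-C1 come by then? Judged by how far the bond change has come at the transition state, 59% (under 40% early, over 60% late), the transition state is central; the per cent of the stretch says where it lies on the way, which is another measure. At what point has C3-C1 reached the middle of its change? C3-C1 has made half of its change by 54% of the stretch of the path in which the bonds change.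

How high is the barrier to breaking C3-C1? The climb comes out as a barrier of 27.8 kcal/mol at B3LYP-D3(BJ)/def2-SVP in the gas phase, in electronic energy, above the minimum at the reactant end of the path. Right beside it stands a barrier of 31.5 kcal/mol at ωB97M-V/def2-TZVP//B3LYP-D3(BJ)/def2-SVP in the gas phase, in electronic energy, above the minimum at the reactant end of the path.

I return to C3-C1 once more: once 98% of the stretch of the path in which the bonds change lies behind, the electronic energy at B3LYP-D3(BJ)/def2-SVP in the gas phase has come to 16.9 kcal/mol above the minimum at the reactant end of the path; C3-C1 measures 2.45 Å (bond order 0.11).

The point at 98% of that stretch is not the path's end: its energy stands 21.9 kcal/mol above the minimum at the product end of the path. The step carries a -5.0 kcal/mol reaction energy at B3LYP-D3(BJ)/def2-SVP in the gas phase, in electronic energy, between the minima at the two ends of the path.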